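Study notes, two reactions to keep apart. Drawings: `[O:6]=[N+:9]=[CH-:2].[H]/N=[CH:11]\N>>[H]/N=[C:11](N)/[CH:2]=[N:9]\[OH:6]` is the first reaction, and `C[C:12](N)=[O:7].C[C:3](=O)[O:13]O>>C[C:3](=O)[O:7][C:12](C)(N)[O:13]O` is the second reaction.

Start with the first reaction and what goes in. Going in are the short chain `[O:6]=[N+:9]=[CH-:2]` and the small amidine `[H]/N=[CH:11]\N`. In the chain, C2 carries a lone hydrogen and a formal minus charge, N9 in the middle carries a formal plus charge, and O6 is the end atom, double-bonded to N9. In the amidine, C11 is the central carbon: it has a double bond to an imine nitrogen, a single bond to an amino nitrogen, and it holds H11.

Now the bookkeeping of bonds. Two bonds form and one breaks. C11-C2 forms, and that joins the two carbons into one skeleton. C11-H11 breaks and O6-H11 forms: H11 has moved from a carbon to an oxygen. C2-N9 is drawn as a double bond on both sides of the arrow. The product is `[H]/N=[C:11](N)/[CH:2]=[N:9]\[OH:6]`. Read it along the chain: C11 with its imine nitrogen and its amino nitrogen, then C2, then N9, then O6 capped by H11. Count check on that drawing: five hydrogens, one on the imine nitrogen, two on the amino nitrogen, one on C2, and the former H11 on O6. The formal charges on C2 and N9 are absent from the product drawing. What is there at the end that was absent at the start: a carbon-carbon bond and a hydroxyl group on N9.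

All barriers here stand at ωB97M-V/def2-TZVP on geometries from B3LYP-D3(BJ)/def2-SVP in the gas phase; each barrier is counted from the separated molecules. A frequency calculation at B3LYP-D3(BJ)/def2-SVP gives the zero-point and thermal terms; the temperature is 298.15 K. The barrier of the first reaction, kind by kind, in kcal/mol: 39.9 (electronic energy), 39.8 (with zero-point energy), 38.5 (enthalpy), 50.3 (free energy, harmonic, 1 atm), 48.5 (free energy, low modes after Grimme, 1 M).

The second reaction is a different set of atoms altogether. Going in are the amide `C[C:12](N)=[O:7]` and the peroxy acid `C[C:3](=O)[O:13]O`. In the amide, C12 bears a methyl group and an amino group and has a double bond to O7. In the peroxy acid, C3 bears a methyl group and a carbonyl oxygen and is bound to O13, and O13 in turn is bound to a hydroxyl group. That oxygen-oxygen link is what makes the molecule a peroxy acid.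

Here too two bonds form and one breaks. C3-O13 breaks. C3-O7 forms, and O13-C12 forms. C12-O7 drops to a single bond. Read as a transfer: the acetyl group, which is C3 with its methyl group and carbonyl oxygen, moves from O13 to O7, and O13 with its hydroxyl group goes onto C12. At the transition state the reacting atoms form a ring of four atoms, and going round the changing bonds gives C3, O7, C12 and O13. The product is `C[C:3](=O)[O:7][C:12](C)(N)[O:13]O`. C12 now has four single-bonded neighbours: the methyl group, the amino group, O7 and O13. O7 carries the acetyl group, and O13 keeps its hydroxyl group. The amino group and both methyl groups come through the drawing as they went in.

From electronic energy to free energy, the second reaction's barrier in kcal/mol reads 37.8 (electronic energy), 39.2 (zero-point energy added), 38.0 (enthalpy), 53.7 (free energy, harmonic, 1 atm), 51.2 (free energy, low modes after Grimme, 1 M). At 298.15 K a move of the standard state from 1 atm to 1 M takes 1.9 kcal/mol (RT ln 24.46) off both free-energy barriers: two molecules become one saddle point in each reaction. What is left of the last step once the standard state is set aside, +0.1 in the first reaction and -0.6 kcal/mol in the second, is the low modes' treatment after Grimme.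

Comparing the drawings now. Each reaction makes two new bonds and gives up one, and each ends with a single connected skeleton. In the first reaction a hydrogen moves between two heavy atoms, and a new carbon-carbon bond appears. In the second reaction a whole acetyl group moves, every labelled atom is carbon or oxygen, and the new bonds are both carbon-oxygen bonds. Formal charges appear in the first reaction's drawing alone, and methyl groups in the second reaction's drawing alone. The first reaction ends with an open chain carrying a hydroxyl group; the second ends with a carbon bearing four different groups.

Back at the two drawings, one or more of the bonds that form or break in the first reaction end at a hydrogen atom, in the second reaction none does; both start from two molecules and end as one; the two are paired because their electronic barriers lie within 5.0 kcal/mol, their heavy atoms within three, they share no molecule and are not of one class.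

In electronic energy the first reaction's barrier is the higher by 2.1 kcal/mol; in free energy (low modes after Grimme, 1 M) the second reaction's is, by 2.7 kcal/mol: the order has turned round. Zero-point energy gives -1.5, the step to enthalpy -0.1, the step to free energy -3.9 and the last step +0.7 kcal/mol to the first reaction's barrier less the second's; a plus raises the first reaction's barrier against the second's. The largest of the four parts is that of the step to free energy; that step leads in 42 of every 100 pairs of this kind (a hydrogen at the changing bonds in one reaction alone; both from two molecules to one) chosen as this one is, computed alike, in which one step leads at all; the parts of the step to free energy and of the last step have opposite signs. From enthalpy to free energy (harmonic, 1 atm) the second reaction's barrier shifts by +15.7 and the first reaction's by +11.8 kcal/mol; 3.9 kcal/mol lies between the two steps, and the higher one is the second reaction's. The first reaction: translation +10.5, rotation +2.8, vibrations -1.5 kcal/mol: together the step of +11.8 kcal/mol from enthalpy to free energy (harmonic, 1 atm). The second reaction's step from enthalpy to free energy (harmonic, 1 atm), +15.7 kcal/mol, by its parts: +10.9 from translation, +6.1 from rotation, -1.3 kcal/mol from vibrations. Of the two parts of this step, only in the motion of whole molecules (translation and rotation) do the two reactions differ by more than 0.5 kcal/mol: by 3.7 kcal/mol; not in the vibrations; in 82 of 100 pairs of this kind in which this step leads the larger of the two differences comes from the motion of whole molecules. As in 67 of 100 pairs of this kind, the reaction with a hydrogen among the atoms whose bonds form or break has the lower zero-point step; this share is counted over all pairs of the kind, and asks only which zero-point step is the lower.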